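The bonds to be made and broken are read from the drawn reaction, `C=C/[CH:3]=[N+:1](\C)[CH2-:6].C[Se][CH:4]=[CH2:8]>>C=C[C@@H:3]1[N:1](C)[CH2:6][CH2:8][C@@H:4]1[Se]C`. The step drawn here, read from left to right, is a 1,3-dipolar cycloaddition of an azomethine ylide to an alkene. Two bonds form, C3-C4 and C6-C8, and none is drawn as breaking: the other changes are changes of bond order. C3-N1 drops to a single bond, and C4-C8 drops to a single bond. N1-C6 is drawn single on each side of the arrow. The ylide has a reacting unit of three atoms, C3, N1 and C6. N1 carries the positive charge and a methyl group; it is doubly bonded to C3 and singly bonded to C6. C6 is a methylene carbon with the negative charge and two hydrogens. C3 holds one hydrogen and a vinyl group, whose carbon-carbon double bond stands outside the bonds that change. The alkene is methyl vinyl selenide, with a reacting unit of two atoms, C4 and C8, joined by a double bond. C4 holds one hydrogen and a selenium atom that carries a methyl group; C8 is an unsubstituted methylene end with two hydrogens. What is new in the product is a saturated five-membered ring closed by C3-C4 and C6-C8, a pyrrolidine without formal charges: C3 keeps its vinyl group and C4 its methylseleno group, now on neighbouring ring carbons, and each of the two is drawn as a stereocentre of defined configuration. The transition state of this step is endo, and at that saddle point the reacting atoms form a ring of five atoms. The geometries come from B3LYP-D3(BJ)/def2-SVP; the barriers, electronic energies in the gas phase, count from the complex of the two partners. At B3LYP-D3(BJ)/def2-SVP the saddle point lies 4.0 kcal/mol below the separated molecules and above the complex to which they first bind, 8.1 kcal/mol below them: the barriers here count from that complex. Keep basis-set superposition in mind: with a double-zeta basis, partners that sit close use each other's basis functions, so the complex and the saddle point both come out a few kcal/mol too low relative to the separated molecules. This step's barrier reads 4.1 kcal/mol at B3LYP-D3(BJ)/def2-SVP and 5.1 kcal/mol at ωB97M-V/def2-TZVP, a move by +1.0 kcal/mol. That move has a median of +1.5 kcal/mol in its class (308 steps computed alike) and runs from +0.4 kcal/mol to +2.5 kcal/mol in eight of ten: this step lies inside that span. Add the class's median to a barrier at B3LYP-D3(BJ)/def2-SVP: in eight of ten or more of these steps the sum lay within 1.1 kcal/mol of the barrier at ωB97M-V/def2-TZVP; on a next step of the class allow for as much. For this step the sum is 5.6 kcal/mol and the barrier at ωB97M-V/def2-TZVP 5.1 kcal/mol: 0.5 kcal/mol apart, within the allowance; without the median added the miss is 1.0 kcal/mol; this step is itself among the 308 steps counted.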